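Which groups sit at the reacting atoms in `C/[N+:3]([CH2-:4])=[CH:2]/C#N.C[C:6]#[CH:5]>>C[N:3]1[CH2:4][C:6](C)=[CH:5][C@@H:2]1C#N`? C2 carries a cyano group and one hydrogen. C4 is a methylene end with a formal negative charge. N3, between them, carries a methyl group and a formal positive charge, and has its double bond to the carbon with the cyano group. On the alkyne, C6 carries a methyl group and C5 one hydrogen.

The step drawn here, read from left to right, is a 1,3-dipolar cycloaddition of an azomethine ylide to an alkyne.

Which molecule brings which atoms? The ylide `[CH2-:4]/[N+:3](C)=[CH:2]\C#N` brings C2, N3 and C4; the alkyne, propyne `[CH:5]#[C:6]C`, brings C5 and C6.

Which bonds change? C2-C5 forms and C4-C6 forms, in the same step, C2-N3 drops to a single bond, and C5-C6 drops to a double bond.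

What is new in the product? The product `C[C:6]1=[CH:5][C@H:2](C#N)[N:3](C)[CH2:4]1` holds a new five-membered ring with one nitrogen. In it N3 bears no charge, C4 bears none either, and C2 has become a stereocentre with its cyano group and hydrogen.

The two barriers are taken from the separated molecules; one level serves throughout, B3LYP-D3(BJ)/def2-SVP, for geometries and harmonic frequencies too; free energies are for ideal gases at 1 atm each, 298.15 K; in this class two molecules meet at the saddle point. To reach a free energy of activation the electronic barrier is corrected for zero-point energy, for thermal enthalpy and, through minus the temperature times its change, for entropy. This step's barrier goes from 3.4 kcal/mol in electronic energy to 16.7 kcal/mol in free energy: by +13.3 kcal/mol. +12.6 kcal/mol is the entropy term by itself: where two molecules moved and turned freely, one unit does so at the saddle point, and the rest has become vibration. Counted over 56 of the class's steps, the correction has a median of +12.9 kcal/mol; the middle four fifths reach from +12.0 kcal/mol to +14.0 kcal/mol; the step told here lies inside that range. For a further step of the class: its electronic barrier plus 12.9 kcal/mol, margin 1.1 kcal/mol: enough in at least four of five counted steps. This step's own sum, 16.3 kcal/mol, misses the computed 16.7 kcal/mol by 0.4 kcal/mol: inside the margin.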